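When someone quotes the barrier of `CCCc1cc[c:1]([O:7][C:2](SC)=[S:8])cc1>>CCCc1cc[c:1]([S:8][C:2](SC)=[O:7])cc1`, which number do they actually mean?

Let us take it patiently, and begin with the bonds that have to change. C1-S8 forms and C1-O7 breaks, so the aryl carbon C1 trades O7 for S8. O7 and S8 both stand on C2, which keeps its methylthio group. O7-C2 rises to a double bond, and C2-S8 drops to a single bond. As drawn, from left to right, this step is a 1,3 shift of an aryl group from oxygen to sulfur in O-aryl thiono compounds.

Between the two ends lies one saddle point. How high is it? Does its height depend on the kind of energy? And what do other levels of theory and other media make of it?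

We need a reference to start from. What follows is electronic energy at ωB97M-V/def2-TZVP on geometries from B3LYP-D3(BJ)/def2-SVP in the gas phase, with each barrier counted from the reactant at its lowest located minimum, wherever nothing else is named. On that footing, the calculation gives the step a barrier of 42.7 kcal/mol at ωB97M-V/def2-TZVP//B3LYP-D3(BJ)/def2-SVP in the gas phase, in electronic energy, above the reactant at its lowest located minimum.

Now walk through the kinds of energy, one at a time. Zero-point energy comes in next, and the step shows a barrier of 40.9 kcal/mol at ωB97M-V/def2-TZVP//B3LYP-D3(BJ)/def2-SVP in the gas phase, in electronic energy with zero-point energy, above the reactant at its lowest located minimum. The following entry is a barrier of 40.9 kcal/mol at ωB97M-V/def2-TZVP//B3LYP-D3(BJ)/def2-SVP in the gas phase, in enthalpy, above the reactant at its lowest located minimum. Then comes a barrier of 41.8 kcal/mol at ωB97M-V/def2-TZVP//B3LYP-D3(BJ)/def2-SVP in the gas phase, in free energy (harmonic, 1 atm), above the reactant at its lowest located minimum. The treatment of the low modes brings a barrier of 41.2 kcal/mol at ωB97M-V/def2-TZVP//B3LYP-D3(BJ)/def2-SVP in the gas phase, in free energy (low modes after Grimme, 1 atm), above the reactant at its lowest located minimum.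

The standard state of a dissolved species is the fixed reference concentration to which its free energy is referred. Changing that reference gives a barrier of 41.8 kcal/mol at ωB97M-V/def2-TZVP//B3LYP-D3(BJ)/def2-SVP in the gas phase, in free energy (harmonic, 1 M), above the reactant at its lowest located minimum. The low-mode treatment on the same reference gives a barrier of 41.2 kcal/mol at ωB97M-V/def2-TZVP//B3LYP-D3(BJ)/def2-SVP in the gas phase, in free energy (low modes after Grimme, 1 M), above the reactant at its lowest located minimum.

Next, keep the geometries and change the level of theory. The barrier in electronic energy above the reactant at its lowest located minimum in the gas phase, always with the saddle point and the minima on both sides as optimised at B3LYP-D3(BJ)/def2-SVP, comes to 41.1 kcal/mol at B3LYP-D3(BJ)/def2-SVP, 40.1 kcal/mol at B3LYP-D3(BJ)/6-31G(d), 45.1 kcal/mol at M06-2X/def2-TZVP, 42.8 kcal/mol at ωB97X-D/6-311+G(d,p) and 42.7 kcal/mol at ωB97M-V/def2-TZVP. Each of these can be set against the level that supplied the geometries. Going from B3LYP-D3(BJ)/def2-SVP to B3LYP-D3(BJ)/6-31G(d)//B3LYP-D3(BJ)/def2-SVP, in electronic energy in the gas phase, moves the barrier, counted from the reactant at its lowest located minimum, by 1.0 kcal/mol: the two values count as about the same. Going from B3LYP-D3(BJ)/def2-SVP to M06-2X/def2-TZVP//B3LYP-D3(BJ)/def2-SVP, in electronic energy in the gas phase, raises the barrier, counted from the reactant at its lowest located minimum, by 4.0 kcal/mol. Going from B3LYP-D3(BJ)/def2-SVP to ωB97X-D/6-311+G(d,p)//B3LYP-D3(BJ)/def2-SVP, in electronic energy in the gas phase, raises the barrier, counted from the reactant at its lowest located minimum, by 1.7 kcal/mol.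

The medium comes last, with two continuum treatments for each of two solvents. Going from the gas phase to a conductor-like polarizable continuum model of acetonitrile at B3LYP-D3(BJ)/def2-SVP, in electronic energy, raises the barrier, counted from the reactant at its lowest located minimum, by 1.1 kcal/mol. Going from the gas phase to the SMD (solvation model based on density) continuum model of acetonitrile at B3LYP-D3(BJ)/def2-SVP, in electronic energy, raises the barrier, counted from the reactant at its lowest located minimum, by 1.1 kcal/mol. Now the second solvent. Going from the gas phase to a conductor-like polarizable continuum model of toluene at B3LYP-D3(BJ)/def2-SVP, in electronic energy, moves the barrier, counted from the reactant at its lowest located minimum, by 0.5 kcal/mol: the two values count as about the same. Going from the gas phase to the SMD (solvation model based on density) continuum model of toluene at B3LYP-D3(BJ)/def2-SVP, in electronic energy, moves the barrier, counted from the reactant at its lowest located minimum, by 0.5 kcal/mol: the two values count as about the same.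

Where does the step lead, once the saddle point is passed? The step shows a -13.3 kcal/mol reaction energy at B3LYP-D3(BJ)/def2-SVP in the gas phase, in electronic energy, between the minima at the two ends of the path. The path has a -14.7 kcal/mol reaction energy at ωB97M-V/def2-TZVP//B3LYP-D3(BJ)/def2-SVP in the gas phase, in electronic energy, between the minima at the two ends of the path.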